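Start with the two molecules as drawn. The first is `C/[N+:3]([CH2-:6])=[CH:2]/C#N`: a positively charged nitrogen N3 that carries a methyl group, with two carbon ends on either side. One end, C6, is a plain methylene carbon drawn with the negative charge. The other end, C2, is double-bonded to N3 and bears a cyano group and one hydrogen. The second molecule is `CC(C)(C)[CH:4]=[CH2:5]`, an alkene whose inner carbon C4 holds a tert-butyl group while its outer carbon C5 is an unsubstituted methylene end.

In the product `CC(C)(C)[C@H:4]1[CH2:6][N:3](C)[C@@H:2](C#N)[CH2:5]1` these five atoms make up a five-membered ring. C2-C5 forms, which places the cyano-bearing carbon next to the former methylene end of the alkene. C6-C4 forms as well, which joins the methylene end of the first molecule to the carbon with the tert-butyl group. C5-C4 drops to a single bond, and so does C2-N3. The nitrogen ends up neutral, with its methyl group and two ring carbons as neighbours.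

The saddle point located for this ring closure has the exo shape. It and the minima on both sides were optimised at B3LYP-D3(BJ)/def2-SVP; each further level is a single point on those structures.

For somebody who wants to quote a barrier, the questions are practical. How high is the climb at the level of the geometries? What does the same saddle point give at the other two levels? How far apart are the values?

One convention comes ahead of any energy: barriers are counted from the separated molecules; unless something else is named they are given in electronic energy, in the gas phase, at B3LYP-D3(BJ)/def2-SVP.

On the height of the climb, keeping the structures of the saddle point and of the minima on both sides as B3LYP-D3(BJ)/def2-SVP gave them, the barrier in electronic energy above the separated molecules in the gas phase is 1.1 kcal/mol at B3LYP-D3(BJ)/def2-SVP, 11.7 kcal/mol at B3LYP/def2-SVP and 4.4 kcal/mol at ωB97M-V/def2-TZVP.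

Two of these levels differ in the dispersion term alone, and at B3LYP-D3(BJ)/def2-SVP, in electronic energy, the D3(BJ) dispersion term lowers the barrier, counted from the separated molecules, by 10.6 kcal/mol.

For the remaining level, set against B3LYP-D3(BJ)/def2-SVP, ωB97M-V/def2-TZVP//B3LYP-D3(BJ)/def2-SVP raises the barrier, counted from the separated molecules, by 3.2 kcal/mol, both in electronic energy in the gas phase.

What about the energy released on closing the ring? At the level of the geometries the calculation finds a reaction energy of -57.7 kcal/mol in electronic energy between the separate, relaxed molecules of the two sides at B3LYP-D3(BJ)/def2-SVP in the gas phase.

With the dispersion term left out, the same structures yield a reaction energy of -48.2 kcal/mol in electronic energy between the separate, relaxed molecules of the two sides at B3LYP/def2-SVP//B3LYP-D3(BJ)/def2-SVP in the gas phase.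

The third level returns a reaction energy of -64.5 kcal/mol in electronic energy between the separate, relaxed molecules of the two sides at ωB97M-V/def2-TZVP//B3LYP-D3(BJ)/def2-SVP in the gas phase.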